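I begin with the structure as drawn: `N#Cc1c[cH:6][c:2]([CH2:3][N:5]([C:4](=[O:1])[CH2:7]Cc2ccccc2)[CH2:8]c2nnc(N)o2)cn1`. I put my finger on the cyano group at the far end of the pyridine ring. I go around that ring to C2, the carbon that carries the side arm. From C2 I step to the methylene C3, and from C3 to N5. Here the walk reaches the moving part, C4-N5. No bond forms or breaks: this is a rotation around the bond from carbon to nitrogen in a tertiary amide. I take stock of what sits on it. C4 holds O1 and also C7, and from C7 the chain runs through a further methylene to a phenyl ring. N5 holds C3, which leads back to the pyridine ring. It also holds C8, a methylene that carries an oxadiazole ring with an amino group. Behind the energies and geometries stands the neural network potential OrbMol v2. The drawing leaves me several questions. Which arm on N5 stands beside O1 at each end of the turn? Where do the arms go at the top? Does the turning bond stretch? Does N5 keep its bonds in one plane? Does the pyridine arm sit still? I take them in order. The side of O1 is held by C8 at the outset and by C3 at the finish. The dihedral angle O1-C4-N5-C3 runs from about -175° through 69° at the top to about 0°. At the top the dihedral angle O1-C4-N5-C8 comes to -75°; it is about 5° at the outset and about -170° at the finish. At the top both groups on N5 lean toward O1, one on each face of the carbonyl plane. Now I check the bond itself. C4-N5 runs from 1.37 Å at the outset to 1.44 Å at the top and to 1.37 Å at the finish. C4-C7 stays at 1.52 Å throughout. Next I look at the nitrogen. The total of the bond angles around N5 is 360° at the outset, about 350° at the top and 360° at the finish. Just one of the two ways over the top was calculated. Then I follow the pyridine arm. C2-C3 turns as well on the way. At the top the dihedral angle C6-C2-C3-N5 comes to -101°; it is about -140° at the outset and about -120° at the finish. That leaves the energies, and I want to know what stands behind them. OrbMol v2 was fitted to ωB97M-V with def2-TZVPD. What does the passage cost, and where does it end? Energies are gas-phase electronic energy, counted from the starting form, unless noted. The turn crosses a barrier of 20.9 kcal/mol in electronic energy. The barrier is that of a single initial conformer. Beside it I write 19.8 kcal/mol as the free energy of activation at 298 K and one atmosphere (Grimme's treatment of low modes). The second minimum sits 2.8 kcal/mol above the first in electronic energy. The free energy of the step at 298 K comes to 1.4 kcal/mol. My last entry is a return barrier of 18.1 kcal/mol in electronic energy.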